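The starting molecule is `Fc1ccc([C:6]([S:5][CH2:7][CH:4]=[CH2:2])=[CH2:8])cc1`. Sulfur S5 joins two unsaturated arms. On one side it is bonded to C6, which carries the fluorophenyl ring and a double bond to the methylene carbon C8. On the other side it is bonded to the methylene carbon C7, which leads on to C4 and to the terminal methylene carbon C2. C8 and C2 bear hydrogens alone, and the only large group near the reacting atoms is the aryl ring on C6.

Which bonds must change? The whole step is `Fc1ccc([C:6]([S:5][CH2:7][CH:4]=[CH2:2])=[CH2:8])cc1>>Fc1ccc([C:6](=[S:5])[CH2:8][CH2:2][CH:4]=[CH2:7])cc1`. C8-C2 forms and S5-C7 breaks. In the drawn structures C6-S5 rises to a double bond and C7-C4 rises to a double bond. C8-C6 drops to a single bond, and C4-C2 drops to a single bond. The product `C=CCCC(=S)c1ccc(F)cc1` carries a carbon-sulfur double bond next to the aryl ring and a terminal alkene at the other end of the chain.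

Where is the fork? The reacting atoms form a ring of six atoms at the transition state, and that ring can be a chair or a boat. Bond changes and product are identical on both paths, and the shape of the ring is the only thing that separates them.

What would one expect from the structures alone? The forecaster reasoned that the aryl group on C6 should matter little for the choice of shape, since C6 itself would neither form nor break a bond. It reasoned that two unsubstituted methylene ends would leave no substituent that could reverse the ordinary order of the two shapes. The forecaster pictured the two fragments as staggered in the chair and eclipsed in the boat, with C4 and C6 expected to be pushed toward each other. It thought that the long bonds of sulfur should ease the eclipsing, so the gap was expected to be moderate. The forecaster expected that the chair path would have the lower barrier.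

For everything that comes next, energies are given in electronic energy at ωB97M-V/def2-TZVP//B3LYP-D3(BJ)/def2-SVP in the gas phase, unless something else is named, and a barrier is counted from the reactant at its lowest located minimum. On the order of the two shapes: the blind forecast that the chair path would have the lower barrier holds: the barrier in electronic energy above the reactant at its lowest located minimum at ωB97M-V/def2-TZVP//B3LYP-D3(BJ)/def2-SVP in the gas phase on the boat path, 31.7 kcal/mol, is higher than that on the chair path, 25.8 kcal/mol. As to the size of the separation, the blind forecast of 4.0 kcal/mol for the gap by which the chair path would lie below the other, both barriers taken in electronic energy above the reactant at its lowest located minimum at ωB97M-V/def2-TZVP//B3LYP-D3(BJ)/def2-SVP in the gas phase, came out 1.9 kcal/mol too small, which counts as a hit.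

What do the two saddle points look like? The optimised chair structure has 2.11 Å for C8-C2 and 2.29 Å for S5-C7 at the chair transition state. The boat structure shows 2.20 Å for C8-C2 and 2.41 Å for S5-C7 at the boat transition state.

How far have the bonds come? Here bond orders are Wiberg bond orders in the IAO basis and charges are IAO charges, at B3LYP-D3(BJ)/def2-SVP. By that yardstick S5-C7 and C8-C2 are about equally far along at the chair transition state, and the transition state is central in both paths.

What follows for the two barriers from the common zero? In the calculation the barrier in electronic energy above the reactant at its lowest located minimum at ωB97M-V/def2-TZVP//B3LYP-D3(BJ)/def2-SVP in the gas phase of the boat path lies 5.9 kcal/mol above that of the chair path, and the chair path is favoured over the boat path, of the paths computed.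

Does the product side separate the paths? Both lead to one and the same molecule, and the reaction energy in electronic energy between the separate, relaxed molecules of the two sides at ωB97M-V/def2-TZVP//B3LYP-D3(BJ)/def2-SVP in the gas phase on the chair path, -2.8 kcal/mol, and that on the boat path, -2.8 kcal/mol, are about the same.

Where do the charges differ? On the carbon ends, the two paths are about the same in the charge on C8, the charge on C7 and the charge on C2, all at the transition state. On sulfur, the charge on S5 at the chair transition state, -0.03 e, is more positive than that at the boat transition state, -0.07 e.

Does the length of the breaking bond differ as well? The computed structures say that S5-C7 at the chair transition state, 2.29 Å, is shorter than that bond at the boat transition state, 2.41 Å.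

And the distance across the forming bond at the transition state?

In this pair the lower barrier in electronic energy above the reactant at its lowest located minimum at ωB97M-V/def2-TZVP//B3LYP-D3(BJ)/def2-SVP in the gas phase goes with the shorter C8-C2 distance at the transition state.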